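`O=[N+]([O-])c1cccc([C:6](=[O:7])[CH2:3][SiH3:5])c1`

The bond Si5-O7 has to be made and the bond Si5-C3 has to be broken in `O=[N+]([O-])c1cccc([C:6](=[O:7])[CH2:3][SiH3:5])c1>>O=[N+]([O-])c1cccc([C:6]([O:7][SiH3:5])=[CH2:3])c1`. On the left of the arrow, C6 is a carbonyl carbon: it carries O7 by a double bond, the methylene carbon C3 by a single bond, and a six-membered carbon ring. That ring also bears a nitro group, meta to C6. The silyl group, Si5 with its three hydrogens, stands on C3, so the atoms run in a chain from Si5 through C3 and C6 to O7. On the right of the arrow, Si5 stands on O7, O7 stays on C6, and C3 is a methylene end with its two hydrogens. C6-O7 drops to a single bond and C3-C6 rises to a double bond. Only Si5 changes its partner atom: C3 on the left, O7 on the right. The ring and the nitro group appear alike on both sides, and both sides are neutral molecules, the positive charge on the nitro nitrogen balancing the negative charge on one of its oxygens.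

The step drawn here, read from left to right, is a 1,3-shift of a silyl group from carbon to oxygen.

The drawings give connections; heights and positions along the path come from the calculation. What follows is electronic energy at B3LYP-D3(BJ)/def2-SVP in the gas phase, with each barrier counted from the minimum at the reactant end of the path, wherever nothing else is named. By bond order is meant the Wiberg bond order in the IAO basis.

Where on the path between these two structures does the transition state lie? The transition state comes at 62% of the stretch of the path in which the bonds change. And how far have the bonds come there, by bond order? Early or late is judged here by the bond orders: on average the two forming and breaking bonds have come 55% of their way at the transition state (early under 40%, late over 60%), which makes it central; the place on the way, in per cent of the stretch, is a second measure. Turning to Si5, O7 and C3, 62% of the way along the stretch of the path in which the bonds change, the electronic energy at B3LYP-D3(BJ)/def2-SVP in the gas phase lies 31.2 kcal/mol above the minimum at the reactant end of the path; Si5-O7 measures 1.93 Å (bond order 0.44), Si5-C3 measures 2.25 Å (0.42).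

How high is the barrier for this shift? The climb comes out as a 31.2 kcal/mol barrier above the minimum at the reactant end of the path, in electronic energy at B3LYP-D3(BJ)/def2-SVP in the gas phase. Beside it the calculation places a 27.2 kcal/mol barrier above the minimum at the reactant end of the path, in electronic energy at ωB97M-V/def2-TZVP//B3LYP-D3(BJ)/def2-SVP in the gas phase. The path runs in one stage.

Turning once more to Si5, O7 and C3, 97% of the way along the stretch of the path in which the bonds change, the electronic energy at B3LYP-D3(BJ)/def2-SVP in the gas phase lies 11.4 kcal/mol above the minimum at the reactant end of the path; Si5-O7 measures 1.75 Å (bond order 0.72), Si5-C3 measures 2.64 Å (0.05). The point at 97% of that stretch is not the path's end: its energy stands 16.8 kcal/mol above the minimum at the product end of the path. The calculation gives a -5.4 kcal/mol reaction energy between the minima at the two ends of the path, in electronic energy at B3LYP-D3(BJ)/def2-SVP in the gas phase.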